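Which bonds have to be made and broken in this reaction? Read it from the left: `CO[C:2]1=[C:7](F)[CH2:8][N:3]=[N:9][CH2:5]1>>CO[C:2]([C:7](F)=[CH2:8])=[CH2:5].[N:3]#[N:9]`. The step drawn here, read from left to right, is a retro-Diels-Alder loss of dinitrogen from a 3,6-dihydropyridazine to a diene. On the left you have one molecule, a six-membered ring of C2, C7, C8, N3, N9 and C5, drawn with a double bond at C7-C2 and another at N9-N3. What has to break? C8-N3 and C5-N9, the two ring bonds between carbon and nitrogen, and the ring opens. What is new on the right? C8-C7 rises to a double bond, as does C2-C5, and C7-C2 drops to a single bond. N9-N3 rises to a triple bond in dinitrogen, `N#N`. The diene `[CH2:8]=[C:7](F)[C:2](=[CH2:5])OC` is an open chain of four carbons, C8, C7, C2 and C5. What do you find at the reacting atoms? C2 carries the methoxy group, C7 carries the fluorine, and C8 and C5 each carry two hydrogens. Only the level of the energy changes: the geometries are those of B3LYP-D3(BJ)/def2-SVP; reaction energies are differences between the separate, relaxed molecules of the two sides; the comparison is of electronic energies in the gas phase. At M06-2X/def2-TZVP this step's reaction energy is -45.3 kcal/mol; at ωB97M-V/def2-TZVP it is -44.2 kcal/mol: the reaction energy shifts by +1.1 kcal/mol. For this class (345 counted steps), the median shift is +1.1 kcal/mol, with eight of ten between +0.6 kcal/mol and +1.8 kcal/mol; this step is among those counted and lies inside that span. On a further step of the class, its reaction energy at M06-2X/def2-TZVP plus 1.1 kcal/mol stands for the one at ωB97M-V/def2-TZVP, usually to within 0.7 kcal/mol (how far the span above reaches from its median); that margin is on the change of level alone. On this step -45.3 kcal/mol plus 1.1 kcal/mol gives -44.2 kcal/mol, which is the value computed at ωB97M-V/def2-TZVP to the tenth.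

How often such an estimate holds was counted on some computed cases of the class; for further cases it may hold less often.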